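The first look at the structures takes in `FC(F)[CH2:8][OH:7].FC(F)(F)[C:1](c1ccccc1Cl)=[O:9]>>FC(F)[CH:8]=[O:7].FC(F)(F)[C@@H:1](c1ccccc1Cl)[OH:9]`. The forecaster reasoned that a single cyclic transition state would have to carry both hydrogen transfers, with no metal or acid to organize the ring. The step drawn here, read from left to right, is an uncatalysed transfer of two hydrogens from an alcohol to a carbonyl group. Partner A is `[OH:7][CH2:8]C(F)F`, which bears C8, H7, O7 and H8, and partner B is `[O:9]=[C:1](c1ccccc1Cl)C(F)(F)F`, which bears C1 and O9. In the drawing, C8 carries O7 with H7 on it, H8, a further hydrogen and the difluoromethyl group. C1 carries O9, the trifluoromethyl group and the ortho-chlorophenyl ring. H8-C8 and O7-H7 break, H8-C1 and H7-O9 form, C8-O7 rises to a double bond and C1-O9 drops to a single bond.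

The forecaster judged that this cyclic passage would be costly. It reasoned that a hydride would have to travel between two carbons held apart by the ring. The two oxygens would also have to approach closely enough to share the proton. The difluoromethyl group beside C8 was thought to make that carbon a poor hydride source. The forecaster argued that the groups on C1 would make the ketone strongly electrophilic and a willing hydride acceptor. Bringing two molecules into a tight cyclic arrangement should add an entropy cost to the free-energy barrier. The forecaster inferred a figure for that barrier from these costs. For the geometry the forecaster expected a central transition state. The forecaster pictured H8-C1 stretched beyond a normal carbon-hydrogen bond. The forecaster pictured O7-H7 moderately lengthened, since proton transfers should run over short distances.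

Now for the computed energies. The level is ωB97X-D/def2-SVP//B3LYP-D3(BJ)/def2-SVP in the gas phase, the energies are given in free energy (harmonic, 1 M) and a barrier is counted from the separated molecules, unless something else is named. The optimised saddle point carries a barrier of 20.2 kcal/mol above the separated molecules, in electronic energy at B3LYP-D3(BJ)/def2-SVP in the gas phase. Two continuum media come next. The barrier, counted from the separated molecules, rises by 2.0 kcal/mol on the way from the gas phase into the SMD (solvation model based on density) continuum model of toluene, at B3LYP-D3(BJ)/def2-SVP, in electronic energy. The barrier, counted from the separated molecules, rises by 2.7 kcal/mol on the way from the gas phase into the SMD (solvation model based on density) continuum model of acetonitrile, at B3LYP-D3(BJ)/def2-SVP, in electronic energy. Turning to free energy, on the geometries optimised at B3LYP-D3(BJ)/def2-SVP, the saddle point's and those of the minima on both sides, the barrier in free energy (harmonic, 1 M) above the separated molecules in the gas phase comes to 27.6 kcal/mol at B3LYP-D3(BJ)/def2-SVP, 31.7 kcal/mol at B3LYP-D3(BJ)/6-31G(d), 36.0 kcal/mol at B3LYP-D3(BJ)/def2-TZVP, 34.8 kcal/mol at M06-2X/6-31G(d) and 31.7 kcal/mol at ωB97X-D/def2-SVP. The blind forecast of 40.0 kcal/mol for the barrier in free energy (harmonic, 1 M) above the separated molecules at ωB97X-D/def2-SVP//B3LYP-D3(BJ)/def2-SVP in the gas phase turned out 8.3 kcal/mol too high. Over the whole step the calculation reaches a -1.2 kcal/mol reaction energy between the separate, relaxed molecules of the two sides, in free energy (harmonic, 1 M) at ωB97X-D/def2-SVP//B3LYP-D3(BJ)/def2-SVP in the gas phase.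

The saddle point can be divided into the deformation of each molecule and the interaction between them. The electronic distortion energy of partner A at B3LYP-D3(BJ)/def2-SVP in the gas phase, 50.9 kcal/mol, is larger than that of partner B, 15.5 kcal/mol. Between the two the calculation finds an electronic interaction energy of -46.3 kcal/mol between the two distorted partners at the transition state at B3LYP-D3(BJ)/def2-SVP in the gas phase. The frontier orbitals of the isolated molecules are the next thing to look at. Partner A has the HOMO of partner A at -7.9 eV at B3LYP-D3(BJ)/def2-SVP and the LUMO of partner A at 1.4 eV at B3LYP-D3(BJ)/def2-SVP. Partner B has the HOMO of partner B at -7.4 eV at B3LYP-D3(BJ)/def2-SVP and the LUMO of partner B at -2.5 eV at B3LYP-D3(BJ)/def2-SVP. The gap from the HOMO of partner B to the LUMO of partner A at B3LYP-D3(BJ)/def2-SVP, 8.8 eV, is larger than the gap from the HOMO of partner A to the LUMO of partner B at B3LYP-D3(BJ)/def2-SVP, 5.5 eV. By bond order is meant the Wiberg bond order in the IAO basis, by charge the IAO charge, at B3LYP-D3(BJ)/def2-SVP. As for the charge carried by each molecule, partner A has given up 0.21 e of charge at the transition state, and partner B has taken up 0.21 e of charge at the transition state.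

How far has each hydrogen travelled at the saddle point? For H8, the path opens with H8-C8 at 1.11 Å at the reactant end of the path and reaches H8-C8 at 1.35 Å at the transition state. On the receiving carbon, the product end has H8-C1 at 1.10 Å at the product end of the path, and the optimised saddle point has H8-C1 at 1.36 Å at the transition state. The forecast of 1.40 Å for H8-C1 turned out 0.04 Å too long, which counts as a hit. For H7, the path opens with O7-H7 at 0.97 Å at the reactant end of the path and reaches O7-H7 at 1.21 Å at the transition state. The forecast of 1.15 Å for O7-H7 turned out 0.06 Å too short, which counts as a hit. On the receiving oxygen, the structures have H7-O9 at 1.17 Å and H7-O9 at 0.97 Å at the product end of the path.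

Bond orders give the same saddle point in another measure. The bond order of H8-C1 at the transition state, 0.45, and that of H7-O9, 0.46, are about the same. The bond order of H8-C8 at the transition state, 0.46, and that of O7-H7, 0.41, are about the same. The two carbon-oxygen bonds show a C8-O7 bond order of 1.34 at the transition state and a C1-O9 bond order of 1.29. How far have the bonds come along their whole change? On average the four forming and breaking bonds stand at 52% of their change in bond order, with a synchronicity of 0.98 at the transition state. The path runs in one stage. Along the path O7-H7 and H8-C8 change together, and along the path H7-O9 and H8-C1 change together. H8-C1, H7-O9, H8-C8 and O7-H7 are about equally far along at the transition state. The blind forecast that the transition state would be central holds: the transition state is central.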